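Two trifluoromethyl groups stand on the reacting atoms of `FC(F)(F)[C@H:5]([CH:6]=[CH2:3])[CH2:8][C:7](C(F)(F)F)=[CH2:4]>>FC(F)(F)/[CH:5]=[CH:6]/[CH2:3][CH2:4][C:7](C(F)(F)F)=[CH2:8]`: one on C5, the other on C7. C5 also carries a hydrogen and a vinyl unit made of C6 and C3. C8 is a methylene that links C5 to C7, and C7 has a double bond to the methylene end C4. Read across the arrow, C3-C4 forms and C5-C8 breaks. C6-C5 rises to a double bond and C8-C7 rises to a double bond, while C3-C6 drops to a single bond and C7-C4 drops to a single bond. In the drawn product, the trifluoromethyl group on C5 stands on a double bond to C6, and the one on C7 stands on a double bond to C8.

The step drawn here, read from left to right, is a Cope rearrangement.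

The saddle point and the minima on both sides were optimised at B3LYP-D3(BJ)/def2-SVP in the gas phase. The two other levels discussed here, B3LYP/6-31G(d) and M06-2X/def2-TZVP, are single points on those geometries. At the saddle point the reacting atoms form a ring of six atoms, in a chair. How high is the barrier at the level of the geometry? What do the two other levels give on the same structures, and how far does each differ from it? What energy separates reactant and product at each level?

What follows is electronic energy at B3LYP-D3(BJ)/def2-SVP in the gas phase, with each barrier counted from the reactant at its lowest located minimum, wherever nothing else is named. The step faces a barrier of 30.0 kcal/mol in electronic energy above the reactant at its lowest located minimum at B3LYP-D3(BJ)/def2-SVP in the gas phase. On the same structures, the first single point gives a barrier of 30.7 kcal/mol in electronic energy above the reactant at its lowest located minimum at B3LYP/6-31G(d)//B3LYP-D3(BJ)/def2-SVP in the gas phase. The remaining single point gives a barrier of 33.6 kcal/mol in electronic energy above the reactant at its lowest located minimum at M06-2X/def2-TZVP//B3LYP-D3(BJ)/def2-SVP in the gas phase.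

Now the two ends of the step, `C=C[C@H](CC(=C)C(F)(F)F)C(F)(F)F` and `C=C(CC/C=C/C(F)(F)F)C(F)(F)F`. For this pair the calculation arrives at a reaction energy that comes to 0.2 kcal/mol in electronic energy between the reactant and the product, each at its lowest located minimum at B3LYP-D3(BJ)/def2-SVP in the gas phase. The first single point yields a reaction energy that comes to -1.3 kcal/mol in electronic energy between the reactant and the product, each at its lowest located minimum at B3LYP/6-31G(d)//B3LYP-D3(BJ)/def2-SVP in the gas phase. Next comes a reaction energy that comes to 0.2 kcal/mol in electronic energy between the reactant and the product, each at its lowest located minimum at M06-2X/def2-TZVP//B3LYP-D3(BJ)/def2-SVP in the gas phase.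

What remains is the distance of each single point from the level of the geometry, for this one saddle point. Taking the first single point, from B3LYP-D3(BJ)/def2-SVP to B3LYP/6-31G(d)//B3LYP-D3(BJ)/def2-SVP the barrier, counted from the reactant at its lowest located minimum, moves by 0.7 kcal/mol: the two values count as about the same; both barriers are in electronic energy in the gas phase. For the second, from B3LYP-D3(BJ)/def2-SVP to M06-2X/def2-TZVP//B3LYP-D3(BJ)/def2-SVP the barrier, counted from the reactant at its lowest located minimum, rises by 3.6 kcal/mol; both barriers are in electronic energy in the gas phase.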